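`O=[c:5]1[o:3][n:8][c:9](-[c:7]2ccccc2Br)[o:6]1>>O=[C:5]=[O:3].Brc1cccc[c:7]1[N:8]=[C:9]=[O:6]`

`O=[c:5]1[o:3][n:8][c:9](-[c:7]2ccccc2Cc2ccccc2)[o:6]1>>O=[C:5]=[O:3].c1ccc(Cc2cccc[c:7]2[N:8]=[C:9]=[O:6])cc1`

The two reactions shown share their class: either one, taken from left to right as drawn, is a loss of carbon dioxide from a dioxazolone to an isocyanate (the Lossen type).

The bromo member and the benzyl member share one core: the left-hand side is a single molecule, a five-membered dioxazolone ring bearing a benzene ring, and the right-hand side is two molecules, carbon dioxide and an isocyanate that carries that benzene ring. In the ring on the left, C5 bears the exocyclic oxygen and is joined to O3 and O6; O3 is joined to N8, and C9 stands between N8 and O6. C7, a carbon of the benzene ring, is joined to C9.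

The right-hand side has one bond that the left-hand side lacks: C7-N8, which places the nitrogen directly on the benzene ring. Three bonds are gone: C7-C9, N8-O3 and C5-O6. The carbon dioxide consists of C5, O3 and the exocyclic oxygen, and O3-C5 is a double bond there. The isocyanate holds the chain C7, N8, C9, O6, and C9-O6 is a double bond there.

The one group that is changed is a substituent on the benzene ring: a bromine atom in the bromo member, and in the benzyl member a benzyl group attached through its methylene carbon. On each side it sits on the ring carbon next to C7. On the left-hand side that carbon neighbours the C7 that bears C9; on the right-hand side, the C7 that bears N8.

Reactants and products keep their gas-phase structures, and the solvent model is applied to these in a single-point calculation; reaction energies are ranked with their signs, the more negative being the lower, and not ranked at 1.0 kcal/mol or less apart; neither the kind of energy nor the level changes: each number is an electronic reaction energy at B3LYP-D3(BJ)/def2-SVP; right-hand side less left-hand side, taken between the separate, relaxed molecules of the two sides: that is either member's reaction energy.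

For the reaction energy in the gas phase the calculation returns -46.3 kcal/mol for the bromo member and -42.9 kcal/mol for the benzyl member: a difference of 3.4 kcal/mol, and the bromo member lies lower.

Taken in a conductor-like polarizable continuum model of acetonitrile, the reaction energy is -44.5 kcal/mol in the bromo member's case and -42.1 kcal/mol in the benzyl member's, so that the bromo member lies 2.4 kcal/mol lower.

Run the benzyl member's reaction forwards and the bromo member's backwards, on paper: the energy of that exchange is the benzyl member's reaction energy less the bromo member's.

The shifts from the gas phase to the conductor-like model of acetonitrile are +1.8 kcal/mol (the bromo member) and +0.8 kcal/mol (the benzyl member); that takes the difference from +3.4 kcal/mol to +2.4 kcal/mol: a change of 1.0 kcal/mol.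

For this class the count runs over 269 pairs, which draw on 190 reactions: this change of medium shifts a reaction energy by 1.1 kcal/mol and the difference within a pair by 0.2 kcal/mol, median sizes; in eight pairs out of ten the difference changes by at most 0.5 kcal/mol; a lower member is named in the gas phase in 104 pairs; in the conductor-like model of acetonitrile that member stays lower in 96, gives way in none, and the call is too close in 8; that count includes this pair.

If a further pair from the class is to be judged, take the difference as it stands in the gas phase and use that value in the conductor-like model of acetonitrile: eight pairs out of ten stay within 0.5 kcal/mol; the lower member stays the lower in 96 of 104 pairs that can be ranked; for a single reaction energy the median shift is 1.1 kcal/mol, two times the difference's 0.2 kcal/mol or more; the 0.5 kcal/mol reflects how the differences scatter, not how accurate the continuum model is.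

This pair's own difference changes by 1.0 kcal/mol between the two settings, outside the rule's 0.5 kcal/mol; in the gas phase as in the conductor-like model of acetonitrile, the lower reaction energy belongs to the bromo member.

How often such an estimate holds was counted on some computed cases of the class; for further cases it may hold less often.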